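`CO[C@@H:2]1[C:5](=O)[CH:7]=[C:3]1O[Si](C)(C)C>>CO/[CH:2]=[C:3](/O[Si](C)(C)C)[CH:7]=[C:5]=O`

`CO[C@@H:2]1[C:5](=O)[CH:7]=[C:3]1c1ccco1>>CO/[CH:2]=[C:3](/c1ccco1)[CH:7]=[C:5]=O`

As drawn, from left to right, either reaction is an electrocyclic ring opening of a cyclobutenone to a vinylketene.

What stays the same in both reactions is the ring and the bond that opens it. The ring is made of four carbon atoms, and it holds a ketone and one carbon-carbon double bond. By the labels, C5 carries the ketone oxygen, C2 carries a hydrogen and a methoxy group, C7 carries a hydrogen, and C3 is tied to C7 by the ring double bond. One bond breaks, C5-C2, and the ring is open; no bond forms between atoms that were apart. In the same step C7-C3 drops to a single bond, while C5-C7 and C3-C2 each rise to a double bond.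

The one group that is changed sits on C3. In the trimethylsiloxy member it is an oxygen joined to C3 and to a silicon with three methyl groups. In the 2-furyl member it is a furan ring, joined to C3 through the ring carbon next to the furan oxygen. C3 keeps all its neighbours, and it stands next to C2, one end of the bond that breaks.

Each product is an open chain: a ketene at C7 and C5, and a new double bond between C3 and C2, with the methoxy group on C2 and the trimethylsiloxy or 2-furyl group on C3.

Two barriers that lie 1.0 kcal/mol or less apart count as too close to call; one set of geometries, from the gas phase, serves both media; the zero of both barriers is the reactant at its lowest located minimum; all barriers here are electronic energies from one level, B3LYP-D3(BJ)/def2-SVP.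

The trimethylsiloxy member comes to a barrier of 35.2 kcal/mol in the gas phase, the 2-furyl member to one of 33.4 kcal/mol; the gap is 1.8 kcal/mol, and the lower barrier is the 2-furyl member's.

In a conductor-like polarizable continuum model of acetonitrile, the trimethylsiloxy member has a barrier of 35.4 kcal/mol and the 2-furyl member one of 34.1 kcal/mol, a gap of 1.3 kcal/mol with the 2-furyl member as the lower.

From the gas phase to the conductor-like model of acetonitrile the trimethylsiloxy member's barrier moves by +0.2 kcal/mol and the 2-furyl member's by +0.7 kcal/mol; the gap between the two, counted as the 2-furyl member's barrier less the trimethylsiloxy member's, changes from -1.8 kcal/mol to -1.3 kcal/mol, by 0.5 kcal/mol.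

For the 350 pairs counted in this class, which 307 reactions make up, the same change of medium moves a barrier by 1.4 kcal/mol in the median and a pair's gap by 0.4 kcal/mol, sizes without sign; eight of ten gaps move by 0.7 kcal/mol or less; 237 of the pairs have a gap that is called in the gas phase: in the conductor-like model of acetonitrile the order is kept in 213 of these, turned round in none and too close to call in 24; this pair is among those counted.

Turning to a further pair of the class, the gap in the conductor-like model of acetonitrile is estimated as the gap in the gas phase, plus or minus 0.7 kcal/mol in eight cases of ten; against a gap's 0.4 kcal/mol, a barrier's own median move is 1.4 kcal/mol: twice as much or more; what is counted is how the change of medium carries through a pair, not the error of the continuum model.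

This pair's own move of the gap, 0.5 kcal/mol, lies within the 0.7 kcal/mol of eight in ten; the 2-furyl member has the lower barrier in the gas phase and in the conductor-like model of acetonitrile alike: the order holds.

How often such an estimate holds was counted on some computed cases of the class; for further cases it may hold less often.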